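What did the forecaster have in front of it? The structures, the list of bonds that change, the level and the medium. No energy, no length, no bond order. I want to work from the same place.

I read the reactant, `C[CH:5](CO)/[N:9]=[C:4](/N)[CH3:8]`. C4 carries an amino group and the methyl carbon C8, and it is doubly bonded to N9. N9 is singly bonded to C5. C5 carries H5, a methyl group and a hydroxymethyl group. Now the products: `C/[C:5](CO)=[N:9]/[C-:4]=[NH2+]` and `[CH4:8]`. The second is methane. So C8-C4 breaks. C5-H5 breaks. C8-H5 forms. C5-N9 rises to a double bond. N9-C4 drops to a single bond. The bond from C4 to the amino nitrogen rises to a double bond. In the drawn product C4 bears a formal negative charge and the neighbouring nitrogen a formal positive one. The reacting atoms H5, C5, N9, C4 and C8 make a ring of five atoms at the saddle point.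

Now the forecaster's reasoning. The forecaster reasoned that a five-membered arrangement would force the hydrogen to be handed over at an acute angle. It reasoned that this geometry should add to the cost. The forecaster judged the charged product to be a high-energy species, which it mistakenly thought had only the conjugation with the new imine to help it; this product is an aminocarbene, neutral overall, and is also stabilised by the amino nitrogen's lone pair. The forecaster argued that two ordinary bonds would have to be given up at once, and that the new bond in methane and the new imine bond would pay back only part of that. It expected the product side to lie well above the reactant. The forecaster inferred that the transition state should therefore look like the products. It pictured the bond to the methyl carbon as almost gone, and it expected H5 to be stretched well away from C5. The forecaster concluded that the barrier should sit near the reaction energy plus the cost of the five-membered geometry.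

I commit to the geometry question before any energy. How long are the three bonds at the saddle point? The calculation gives C8-H5 at 1.45 Å and C8-C4 at 2.45 Å and C5-H5 at 1.33 Å at the transition state.

Lengths alone do not tell me shares of change. I need a definition: by bond order is meant the Wiberg bond order in the IAO basis, by charge the IAO charge, at B3LYP-D3(BJ)/def2-SVP on the data set's geometries. With that in hand, the calculation gives a bond order of 0.33 for C8-C4 at the transition state and a bond order of 0.49 for C5-H5. For the forming bond it gives a bond order of 0.46 for C8-H5. For the bond to nitrogen it gives a bond order of 1.17 for C5-N9. On how far each has come: C8-C4 stands at 67% of its change in bond order, and C5-H5 stands at 47% of its change in bond order. For the new bond, C8-H5 stands at 47% of its change in bond order. Comparing the two breaking bonds: at the transition state, C8-C4 is further along than C5-H5. Over the whole set, on average the three forming and breaking bonds stand at 54% of their change in bond order at the transition state. The calculation also gives a synchronicity of 0.88 at the transition state.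

Where does the charge sit? The calculation puts -0.54 e on C8 at the transition state and 0.13 e on C4.

Now the energies, and for those I fix the convention: the level is B3LYP-D3/TZVP in the gas phase and the energies are given in electronic energy, unless something else is named; a barrier is counted from the reactant as the data set optimised it on its own. The energies are the RGD1 data set's own, at B3LYP-D3/TZVP; the set assigned the saddle point to this reaction with a trained classifier and reports no path followed from it at a DFT level; bond orders and charges are ours, at B3LYP-D3(BJ)/def2-SVP on the data set's geometries. How high is the climb? The calculation gives a barrier of 86.1 kcal/mol in electronic energy at B3LYP-D3/TZVP in the gas phase (above the reactant as the data set optimised it on its own). Where does the product side stand? The calculation gives a reaction energy of 37.9 kcal/mol in electronic energy at B3LYP-D3/TZVP in the gas phase (between the molecules of the two sides, each as the data set optimised it on its own). For the way back it gives a reverse barrier of 48.2 kcal/mol in electronic energy at B3LYP-D3/TZVP in the gas phase (above the separate products, each as the data set optimised it on its own).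

Now the verdicts, one at a time. On the barrier: the blind forecast of 78.0 kcal/mol for the barrier in electronic energy at B3LYP-D3/TZVP in the gas phase (above the reactant as the data set optimised it on its own) came out 8.1 kcal/mol too low. On the look of the saddle point: the blind forecast that the transition state would be late does not hold: the transition state is central. On the bond to the methyl carbon: the blind forecast of 2.15 Å for C8-C4 at the transition state came out 0.30 Å too short. On the bond that gives up the hydrogen: the forecast of 1.45 Å for C5-H5 came out 0.12 Å too long, which counts as a hit.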